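`N#C[C:4]#[N+:1][O-:5].COC(=O)[C:6](F)=[CH2:7]`

The bonds change inside a ring of five atoms: C4, N1 and O5 of the first partner, C6 and C7 of the second. The first partner is `N#C[C:4]#[N+:1][O-:5]`, a chain in which C4 bears a cyano group, N1 carries the formal positive charge and O5 the formal negative charge. The second is `COC(=O)[C:6](F)=[CH2:7]`, an alkene whose C6 bears a fluorine atom and a methyl ester group, while C7 is a plain methylene end. The whole change reads `N#C[C:4]#[N+:1][O-:5].COC(=O)[C:6](F)=[CH2:7]>>COC(=O)[C@:6]1(F)[O:5][N:1]=[C:4](C#N)[CH2:7]1`.

Reading the drawn structures gives the list of events. C4-C7 forms and O5-C6 forms, and these two new bonds close the ring. Within the chain, the triple bond C4-N1 drops to a double bond. In the alkene, C7-C6 drops to a single bond. The product `COC(=O)[C@@:6]1(F)[CH2:7][C:4](C#N)=[N:1][O:5]1` keeps the cyano group on C4 and holds fluorine and the ester group on C6, next to the ring oxygen.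

Three questions are open. Where do the four ends stand near the start of the stretch in which the bonds change, and what is the energy there? How high is the barrier, and where on the path does the transition state lie? Do the two new bonds close together, or one after the other?

Two conventions come before any number. For energies, unless something else is named, an energy here is an electronic energy at B3LYP-D3(BJ)/def2-SVP in the gas phase, and a barrier is counted from the complex of the two partners. For the bonds, by bond order is meant the Wiberg bond order in the IAO basis, by charge the IAO charge.

The place to look at near the reactant end is the pair of gaps between the partners, carbon to carbon on one side and oxygen to carbon on the other. In the computed path, at 3% of the stretch of the path in which the bonds change the electronic energy at B3LYP-D3(BJ)/def2-SVP in the gas phase is 10.6 kcal/mol above the complex of the two partners, with C4-C7 at 2.50 Å (bond order 0.07), O5-C6 at 2.65 Å (0.04).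

How high does the path go from the complex? The top of the profile corresponds to a barrier of 15.0 kcal/mol in electronic energy above the complex of the two partners at B3LYP-D3(BJ)/def2-SVP in the gas phase. A single-point energy on the same geometry yields a barrier of 16.8 kcal/mol in electronic energy above the complex of the two partners at ωB97M-V/def2-TZVP//B3LYP-D3(BJ)/def2-SVP in the gas phase.

Where is that top on the path? According to the calculation, the transition state lies at 24% of the stretch of the path in which the bonds change.

What is the sequence of the two ring-closing bonds? On this, along the path O5-C6 lags behind C4-C7.

How is that sequence placed on the path? For the carbon-carbon bond, C4-C7 reaches half of its change at 36% of the stretch of the path in which the bonds change. For the oxygen-carbon bond, O5-C6 reaches half of its change at 62% of that stretch.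

What remains is the product end, where the thing to look at is again the two ring-closing bonds, now beside the energy of the closing ring. There, at 96% of the stretch of the path in which the bonds change the electronic energy at B3LYP-D3(BJ)/def2-SVP in the gas phase is 30.1 kcal/mol below the complex of the two partners, with C4-C7 at 1.52 Å (bond order 0.98), O5-C6 at 1.60 Å (0.81).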